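Notes on the fork. Both paths leave from the same two structures: the aryl azide `Fc1c(F)c(F)c([N:3]=[N+:2]=[N-:1])c(F)c1F` and the ring alkene `O=C1OC[CH:6]=[CH:5]1`. The azide chain runs N1, N2, N3, with the pentafluorophenyl group on N3 and N1 as the bare terminus. In the ring partner, C5 and C6 carry the double bond; C5 is joined to the carbonyl carbon of the lactone, and C6 to the ring methylene. Both ends of the azide have to reach both ends of the alkene, so a new five-membered ring closes, fused to the lactone. What differs is which end goes to which carbon.

Path 1 is drawn as `Fc1c(F)c(F)c([N:3]=[N+:2]=[N-:1])c(F)c1F.O=C1OC[CH:6]=[CH:5]1>>O=C1OC[C@@H:6]2[N:1]=[N:2][N:3](c3c(F)c(F)c(F)c(F)c3F)[C@H:5]12`. Here N3-C5 forms and N1-C6 forms. The aryl-bearing N3 ends up on the carbon next to the carbonyl, and going round the new ring the atoms read C5, N3, N2, N1, C6.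

Path 2 is drawn as `Fc1c(F)c(F)c([N:3]=[N+:2]=[N-:1])c(F)c1F.O=C1OC[CH:6]=[CH:5]1>>O=C1OC[C@H:6]2[N:3](c3c(F)c(F)c(F)c(F)c3F)[N:2]=[N:1][C@@H:5]12`. Here N3-C6 forms and N1-C5 forms. N3 with its aryl group ends up on the carbon next to the ring methylene, and the new ring reads C6, N3, N2, N1, C5.

Same atoms, swapped pairing, and the two products are regioisomers of one another. On either path C5-C6 drops to a single bond and N3-N2 drops to a single bond. As drawn, no bond breaks outright on either path. At each transition state the reacting atoms form a ring of five atoms: N1, N2, N3, C5 and C6.

One convention to keep in mind: by bond order is meant the Wiberg bond order in the IAO basis, at B3LYP-D3(BJ)/def2-SVP. What is open? How long are the forming bonds at each saddle point, how far have they come, how even are they, how high is each barrier, and which pairing comes out with the smaller one?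

Start with path 1. The optimised saddle point shows N3-C5 at 2.12 Å and N1-C6 at 2.05 Å at the transition state of path 1. How far have those two bonds come? Here on average the two forming bonds stand at 38% of their change in bond order.

Now path 2, where the pairing is swapped. Its saddle point has N3-C6 at 2.07 Å and N1-C5 at 2.12 Å at the transition state of path 2. On the same question, on average the two forming bonds stand at 38% of their change in bond order, and at the transition state of path 2, N3-C6 and N1-C5 are about equally far along.

Now the energies. For all of them, the level is ωB97M-V/def2-TZVP//B3LYP-D3(BJ)/def2-SVP in the gas phase, the energies are given in electronic energy and a barrier is counted from the separated molecules, unless something else is named. Setting the two saddle points side by side, going from path 2 to path 1 lowers the barrier in electronic energy above the separated molecules at ωB97M-V/def2-TZVP//B3LYP-D3(BJ)/def2-SVP in the gas phase by 1.3 kcal/mol, from 18.2 kcal/mol to 16.9 kcal/mol. With that gap on the page, path 1 is favoured over path 2, of the paths computed.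

What sets the two saddle points apart? On how evenly the two forming bonds have come, the synchronicity at the transition state of path 1, 0.88, is smaller than that at the transition state of path 2, 1.00. And where do the saddle points lie along the paths? In the calculation, the transition state is early in both paths.

What about the two product sides? The reaction energy in electronic energy between the separate, relaxed molecules of the two sides at ωB97M-V/def2-TZVP//B3LYP-D3(BJ)/def2-SVP in the gas phase on path 2, -23.6 kcal/mol, is higher than that on path 1, -26.4 kcal/mol.

And the barriers at the level used for the geometries? The barrier in electronic energy above the separated molecules at B3LYP-D3(BJ)/def2-SVP in the gas phase on path 1, 10.3 kcal/mol, is lower than that on path 2, 12.6 kcal/mol.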